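The bonds to be made and broken are named by the labels of `C[C:1](C)(O)[C:2](C)(C)[NH:3][CH:8]=O>>C[C:1](C)(O)[CH:8]=O.C[C:2](C)=[NH:3]`: C1-C8 has to be made, and C1-C2 and N3-C8 have to be broken. In this step, as in every member of its class, a carbon-carbon bond forms, a carbon-carbon bond breaks, a carbon-nitrogen bond breaks and a carbon-nitrogen single bond becomes a double bond; the members are steps that start from one molecule, all from two public data sets and recomputed here. Membership goes by the changing bonds and by which of them share an atom, not by what else the molecule bears; the largest member has 10 non-hydrogen atoms.

What is the starting molecule? It is a formamide on an open chain, with no ring drawn. C8 is the formyl carbon, bearing one hydrogen and a doubly bonded oxygen, and it is joined to N3. Besides C8, N3 carries one hydrogen and the carbon C2.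

What stands at the two carbons of the bond that breaks between them? C2 carries two methyl groups besides N3 and C1. C1 carries two methyl groups and a hydroxyl group besides C2. Neither carbon bears a hydrogen, and each has four neighbours that are heavy atoms.

How do the changes connect? All four changing bonds lie among the same four atoms. At the saddle point the reacting atoms C1, C2, N3 and C8 form a ring of four atoms. C8 is lost from N3 and gains C1 as its partner; C1-C2 breaks, and the one molecule comes apart into two.

What is new in the products? `C[C:1](C)(O)[CH:8]=O` is an aldehyde, in which C1 bears the formyl carbon C8 where C2 stood. `C[C:2](C)=[NH:3]` is an imine, in which C2-N3 rises to a double bond.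

Counted from the minimum at the reactant end of the path: electronic energies, gas phase, geometries from B3LYP-D3(BJ)/def2-SVP throughout.

The barrier of this step: 89.8 kcal/mol at B3LYP-D3(BJ)/def2-SVP; 96.5 kcal/mol at ωB97M-V/def2-TZVP; the move, +6.7 kcal/mol. For that change the class's median is +2.0 kcal/mol over 162 steps computed alike; eight of ten lie between -2.4 kcal/mol and +4.5 kcal/mol; this step lies over the upper end of that span. The class's median move, +2.0 kcal/mol, is smaller than the allowance, so it is the allowance that counts; take the barrier at B3LYP-D3(BJ)/def2-SVP of a next step computed alike and add the median of its class; the barrier at ωB97M-V/def2-TZVP should lie within 4.4 kcal/mol of that: it held in eight of ten or more of these steps. This step's own two misses: 6.7 kcal/mol with nothing added, 4.7 kcal/mol with the median added (91.8 kcal/mol against 96.5 kcal/mol); the second is outside the allowance. This step is one of the 162 steps counted.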